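`CC(C)C/[C:1](C)=[S+:8]/[O-:6].FC(F)(F)[C:3]#[CH:7]`

Five atoms form the ring in which the bonds change: C1, S8 and O6 from one partner, C3 and C7 from the other. Before anything is claimed about them, those atoms have to be seen in their molecules. The reaction as drawn is `CC(C)C/[C:1](C)=[S+:8]/[O-:6].FC(F)(F)[C:3]#[CH:7]>>CC(C)C[C@@:1]1(C)[S:8][O:6][CH:7]=[C:3]1C(F)(F)F`. The step drawn here, read from left to right, is a 1,3-dipolar cycloaddition of a sulfine (a thiocarbonyl oxide) to an alkyne.

What has to be known at each atom is who its neighbours are. On the left, C1 carries a methyl group and an isobutyl group and is double-bonded to S8. S8 bears a formal positive charge and is bonded to O6, which bears a formal negative charge. In the other molecule, C3 carries the trifluoromethyl group, C7 carries a hydrogen, and a triple bond joins the two.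

Now count the neighbours again on the right. S8 still has C1 and O6, and both formal charges are gone. O6 has S8 and now also C7. C3 has C7, the trifluoromethyl group and now also C1. C1 holds four singly bonded neighbours, and the five atoms are closed into a ring.

The list of changes can therefore be read off the drawing. Two bonds form, C1-C3 and O6-C7. C1-S8 drops to a single bond. C3-C7 drops to a double bond. S8-O6 is a single line on both sides of the drawing.

The path is another matter, and three things have to be known about it. Where along the path does the transition state lie? How high is it? Do C1-C3 and O6-C7 change together or one after the other? Each question needs its own number, and each number needs its terms. What follows is electronic energy at B3LYP-D3(BJ)/def2-SVP in the gas phase wherever nothing else is named, with each barrier counted from the complex of the two partners. By bond order is meant the Wiberg bond order in the IAO basis, by charge the IAO charge.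

Take the two contacts across the ring, C1 to C3 and O6 to C7, and ask where they stand near the start of the stretch. In the calculation, at 2% of the stretch of the path in which the bonds change the electronic energy at B3LYP-D3(BJ)/def2-SVP in the gas phase is 9.3 kcal/mol above the complex of the two partners, with C1-C3 at 2.76 Å (bond order 0.05), O6-C7 at 2.41 Å (0.09).

Now to the saddle point itself: where does it stand? As computed, the transition state lies at 37% of the stretch of the path in which the bonds change. Judged by how far the bond changes have come, the transition state is early.

How high is that saddle point? The climb comes out as an 18.1 kcal/mol barrier in electronic energy above the complex of the two partners at B3LYP-D3(BJ)/def2-SVP in the gas phase, beside a 25.4 kcal/mol barrier in electronic energy above the complex of the two partners at ωB97M-V/def2-TZVP//B3LYP-D3(BJ)/def2-SVP in the gas phase.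

The question of order remains, and it needs a separate mark for each new bond. Do the two change together or one after the other? Each bond has its own midpoint on the stretch: C1-C3 reaches half of its change at 53% of the stretch of the path in which the bonds change, and O6-C7 reaches half of its change at 48% of that stretch.

How many stages does the path have? The path runs in one stage.

The place to look next lies past the saddle point, at the same two contacts across the ring. Here the calculation has it that at 74% of the stretch of the path in which the bonds change the electronic energy at B3LYP-D3(BJ)/def2-SVP in the gas phase is 11.4 kcal/mol below the complex of the two partners, with C1-C3 at 2.01 Å (bond order 0.76), O6-C7 at 1.49 Å (0.97). The point at 74% of that stretch is not the path's end: its energy stands 45.7 kcal/mol above the minimum at the product end of the path. The step as drawn carries a -57.1 kcal/mol reaction energy in electronic energy between the minima at the two ends of the path at B3LYP-D3(BJ)/def2-SVP in the gas phase. A basis as small as def2-SVP describes oxidised sulfur poorly. B3LYP-D3(BJ)/def2-SVP puts this step's reaction energy too low: on the same geometries ωB97M-V/def2-TZVP gives -47.9 kcal/mol.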